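Class, let us start with the frontier orbitals of two molecules: partner A is `C/[CH:2]=[N+:5]1\[N-:4]C(=O)CC1(C)C`, which bears C2, N4 and N5, and partner B is `[CH2:1]=[O:9]`, which bears C1 and O9. On one side you have the HOMO of partner A at -5.8 eV at B3LYP-D3(BJ)/def2-SVP and the LUMO of partner A at -1.3 eV at B3LYP-D3(BJ)/def2-SVP. On the other you have the HOMO of partner B at -7.4 eV at B3LYP-D3(BJ)/def2-SVP and the LUMO of partner B at -1.3 eV at B3LYP-D3(BJ)/def2-SVP. Which orbital pair lies closer in energy? Look at the two gaps: the gap from the HOMO of partner A to the LUMO of partner B at B3LYP-D3(BJ)/def2-SVP, 4.6 eV, is smaller than the gap from the HOMO of partner B to the LUMO of partner A at B3LYP-D3(BJ)/def2-SVP, 6.1 eV.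

Now write the step out in full, with its labels: `CC1(C)CC(=O)[N-:4]/[N+:5]1=[CH:2]\C.[CH2:1]=[O:9]>>CC1(C)CC(=O)[N:4]2[N:5]1[C@H:2](C)[O:9][CH2:1]2`. As drawn, from left to right, this step is a 1,3-dipolar cycloaddition of an azomethine imine to a carbonyl group.

What must change? Read it off the drawing. Two bonds form, C2-O9 and N4-C1. C2-N5 drops to a single bond, and so does O9-C1. What sits around the reacting atoms? Partner A already holds a five-membered ring. A carbonyl group stands on N4, and a carbon with two methyl groups stands on N5. C2 carries a methyl group and one hydrogen, while C1 carries two hydrogens. In the product, C1 and C2 are linked through O9.

That leaves you with some open questions. How long are the new bonds at the saddle point? How far has each one come? Which way does charge move, and what does the whole step cost?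

Take the geometry. The optimised structure has lengths of 2.08 Å for C2-O9 and 1.84 Å for N4-C1 at the transition state, and it carries a single imaginary frequency of 400i cm-1.

How do you put a figure on progress? Here, charges are IAO charges and bond orders are Wiberg bond orders in the IAO basis, at B3LYP-D3(BJ)/def2-SVP. C2-O9 has covered 30% of the way to its product bond order at the transition state, and N4-C1 has covered 53% of the way to its product bond order. Where does that place the saddle point on the path? This is a central transition state, and along the path the bonds change in one stage.

Which partner gives electrons? In the calculation, partner A has given up 0.25 e of charge at the transition state, and partner B has taken up 0.25 e of charge at the transition state.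

Now we turn to energies. Unless the sentence names something else, read every energy as electronic energy at M06-2X/def2-TZVP on geometries from B3LYP-D3(BJ)/def2-SVP in the gas phase and every barrier as measured from the complex of the two partners. What does it cost to bend each partner into shape? Compare the two: the electronic distortion energy of partner A at B3LYP-D3(BJ)/def2-SVP in the gas phase, 15.9 kcal/mol, is larger than that of partner B, 13.2 kcal/mol. Against that cost stands an electronic interaction energy of -29.7 kcal/mol between the two distorted partners at the transition state at B3LYP-D3(BJ)/def2-SVP in the gas phase.

So how high is the climb? The calculation gives an 11.7 kcal/mol barrier in electronic energy above the complex of the two partners at M06-2X/def2-TZVP//B3LYP-D3(BJ)/def2-SVP in the gas phase. And where does the step end? It ends with a reaction energy of -20.3 kcal/mol in electronic energy between the minima at the two ends of the path at M06-2X/def2-TZVP//B3LYP-D3(BJ)/def2-SVP in the gas phase.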